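Start with the drawing, and ask what sits on the reacting atoms: `N/[C:6](O)=[CH:4]\N[C:7](=O)[OH:8]>>N[C:6](O)([OH:8])[CH:4]1N[C:7]1=O`. Sorted by what happens to the bonds, this step stands with steps that start from one molecule, from a public data set, recomputed alike, in which likewise a carbon-carbon bond forms, a carbon-oxygen bond forms, a carbon-oxygen bond breaks and a carbon-carbon double bond becomes a single bond. The class takes in which changing bonds share an atom and leaves out all else in a structure; in size the members go up to 10 non-hydrogen atoms. What does C6 carry? An amino group and a hydroxyl group, and a double bond joins it to C4. And C4? It bears one hydrogen and a nitrogen, and that nitrogen, with a hydrogen of its own, links C4 to C7. You can read C7 as the carbon of a carboxylic acid group on that nitrogen: it carries a carbonyl oxygen and the hydroxyl oxygen O8. The reactant is an open chain, with no ring in it. What has to change to reach the product? The C7-O8 bond breaks and the C6-O8 bond forms, which hands O8 from C7 to C6. The new C7-C4 bond forms in the same step, and C6-C4 drops to a single bond. At the saddle point C4, C6, O8 and C7 are the reacting atoms, and they form a ring of four atoms. What is new in the product? You now have a ring of three atoms, made up of C4, the nitrogen and C7, and C6 bears the amino group and two hydroxyl groups. Barriers from the minimum at the reactant end of the path, in electronic energy, in the gas phase, on geometries optimised at B3LYP-D3(BJ)/def2-SVP. From B3LYP/def2-SVP to B3LYP-D3(BJ)/def2-SVP this step's barrier goes from 78.4 kcal/mol to 77.9 kcal/mol: by -0.5 kcal/mol. For that change the class's median is -0.6 kcal/mol over 125 steps computed alike; eight of ten lie between -1.5 kcal/mol and +0.1 kcal/mol; this step lies inside that span. A median move of -0.6 kcal/mol is less than the scatter around it: the allowance counts for more than the median; the barrier at B3LYP-D3(BJ)/def2-SVP of a next step computed alike is estimated by its barrier at B3LYP/def2-SVP with the class's median added, give or take 0.9 kcal/mol: it held in eight of ten or more of these steps. With nothing added this step's barrier at B3LYP/def2-SVP lies 0.5 kcal/mol from the one at B3LYP-D3(BJ)/def2-SVP; the class's median brings it to 77.8 kcal/mol, which is 0.1 kcal/mol off: within the allowance. This step is one of the 125 steps counted.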